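What could the forecaster see, and what not? It had the two reactants, `C[C:2]#[C:4]N` and `C[NH:5][CH2:8]C`, the product `C/[C:2](=[C:4](\N)[NH:5]C)[CH2:8]C`, and the list of bonds that change. It had no geometry of the saddle point and no energy.

What do the drawn structures say? C8-C2 forms and N5-C4 forms, while C8-N5 breaks. C4-C2 is drawn triple in the reactant and double in the product. C2, C4, N5 and C8 are the four reacting atoms, so they close a ring of four at the transition state. In the reactant C4 bears an amino group and C2 a methyl group; N5 bears a methyl group, a hydrogen and C8, which belongs to an ethyl group.

How did the forecaster reason about the barrier? The forecaster reasoned that the amino group on C4 would push electron density toward C2 and make C4 the end that takes up the lone pair of N5. It pictured C2 attacking C8 in the manner of a displacement, which would push C8-N5 apart. The forecaster thought that a four-centre arrangement with two bonds forming and one breaking would be orbitally awkward even with this polarisation, so it expected a barrier above that of ordinary nucleophilic additions and below that of unpolarised additions of a single bond to an alkyne.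

Where did it place the transition state? The forecaster argued that an energy-releasing step should pull the saddle point toward the reactant side, but it judged that the reorganisation of so many bonds in a rigid ring would work against this. Its guess was a central transition state.

Which of the two new bonds was expected to be tighter? The forecaster reasoned that N5-C4 would be the shorter and more advanced of the two, since the lone pair would drive it. It expected C8-C2 to be the longer contact.

What does the geometry look like? The calculation gives lengths of 2.42 Å for C8-C2 and 1.46 Å for N5-C4 and 2.06 Å for C8-N5 at the transition state.

How far has each bond changed there? For what these words mean, the bond orders are of Wiberg's kind, in the IAO basis and the charges are IAO charges, at B3LYP-D3(BJ)/def2-SVP on the data set's geometries. The calculation gives a bond order of 0.92 for N5-C4 at the transition state and a bond order of 0.42 for C8-C2. On the shares of change: N5-C4 has made 85% of its change in bond order, C8-N5 has made 59% of its change in bond order, and C8-C2 has made 41% of its change in bond order. Over the set, on average the three forming and breaking bonds stand at 62% of their change in bond order.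

How high is the saddle point? On the convention: what follows is electronic energy at B3LYP-D3/TZVP in the gas phase wherever nothing else is named, with each barrier counted from the separate reactants, each as the data set optimised it on its own. The saddle point and the energies, at B3LYP-D3/TZVP, come from the RGD1 data set, which assigned the saddle point to this reaction with a trained classifier and reports no path followed from it at a DFT level; ours, on the data set's geometries, are the bond orders and charges, at B3LYP-D3(BJ)/def2-SVP. The calculation gives a barrier of 68.0 kcal/mol in electronic energy at B3LYP-D3/TZVP in the gas phase (above the separate reactants, each as the data set optimised it on its own). For the two sides it gives a -42.2 kcal/mol reaction energy in electronic energy at B3LYP-D3/TZVP in the gas phase (between the molecules of the two sides, each as the data set optimised it on its own). The way back has a reverse barrier of 110.2 kcal/mol in electronic energy at B3LYP-D3/TZVP in the gas phase (above the product as the data set optimised it on its own).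

What became of each item? On the barrier: the blind forecast of 50.0 kcal/mol for the barrier in electronic energy at B3LYP-D3/TZVP in the gas phase (above the separate reactants, each as the data set optimised it on its own) came out 18.0 kcal/mol too low. On the position of the saddle point: the blind forecast that the transition state would be central does not hold: the transition state is late. On the carbon-carbon contact: the blind forecast of 2.25 Å for C8-C2 at the transition state came out 0.17 Å too short. On the nitrogen-carbon contact: the forecast of 2.00 Å for N5-C4 came out 0.54 Å too long.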